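Notes to self on one step: `C/[N:1]=[C:6](\C)[O:5][C:9](=O)c1ccc(Br)cc1>>C[N:1]([C:6](C)=[O:5])[C:9](=O)c1ccc(Br)cc1`.

As drawn, from left to right, this step is a Mumm rearrangement.

The forecaster thought of an acyl transfer from oxygen to nitrogen inside one molecule. It pictured N1 attacking the carbonyl carbon C9 while the bond from C9 to O5 gave way.

Reading the drawing for later: on the left, N1 carries a methyl group and is double-bonded to C6. C6 also carries a methyl group and O5. O5 is bonded to C9, and C9 carries its own carbonyl oxygen and the para-bromophenyl ring. On the right, N1 is bonded to C6, C9 and its methyl group. O5 sits on C6 as a carbonyl oxygen. So N1-C9 forms and O5-C9 breaks, C6-O5 rises to a double bond, and C6-N1 drops to a single bond.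

The forecaster reasoned that N1, C6, O5 and C9 would be linked in one cyclic arrangement at the transition state. It thought C9 would become pseudo-tetrahedral there. The forecaster judged that such a cyclic arrangement would carry a real cost. It expected a further cost in angle distortion as the lone pair on N1 swung toward C9. The forecaster expected the para-bromophenyl group to help the attack on C9, and it expected the methyl group on N1 to help too. The forecaster judged the height of the barrier from these costs and helps.

For the geometry, the forecaster expected N1-C9 to be long but clearly engaged. It expected O5-C9 to be stretched beyond a normal single bond, and it reasoned that both partial bonds would share C9 between them.

On the position of the transition state, the forecaster weighed two arguments. It expected a strong driving force because it thought the product, with two amide-type units, would be much more stable than the reactant. The forecaster reasoned that this would argue for an early structure. It also reasoned that stretching a strong carbon-oxygen bond would push the structure back toward the middle, and it concluded that the transition state would be central.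

Now the calculation. The level is ωB97M-V/def2-TZVP//B3LYP-D3(BJ)/def2-SVP in the gas phase and the energies are given in electronic energy, unless something else is named; a barrier is counted from the reactant at its lowest located minimum.

For the step as a whole, the computed value is a reaction energy of -14.2 kcal/mol in electronic energy between the separate, relaxed molecules of the two sides at ωB97M-V/def2-TZVP//B3LYP-D3(BJ)/def2-SVP in the gas phase.

The climb comes out as a 22.0 kcal/mol barrier in electronic energy above the reactant at its lowest located minimum at ωB97M-V/def2-TZVP//B3LYP-D3(BJ)/def2-SVP in the gas phase. The blind forecast of 27.0 kcal/mol for the barrier in electronic energy above the reactant at its lowest located minimum at ωB97M-V/def2-TZVP//B3LYP-D3(BJ)/def2-SVP in the gas phase came out 5.0 kcal/mol too high.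

Next, the geometry, starting with the forming bond. The optimised transition state has N1-C9 at 1.85 Å at the transition state, against N1-C9 at 1.42 Å at the product end of the path. The blind forecast of 1.95 Å for N1-C9 at the transition state came out 0.10 Å too long, which counts as a hit.

Then the breaking bond. The path has O5-C9 at 1.40 Å at the reactant end of the path, against O5-C9 at 1.74 Å at the transition state. The forecast of 1.80 Å for O5-C9 came out 0.06 Å too long, which counts as a hit.

Now the electronic side of the same structure. Charges are IAO charges and bond orders are Wiberg bond orders in the IAO basis, at B3LYP-D3(BJ)/def2-SVP.

For the nitrogen, the pair runs from N1 with a charge of -0.33 e at the reactant end of the path to N1 with a charge of -0.25 e at the transition state. For the oxygen that the acyl group leaves, it runs from O5 with a charge of -0.36 e at the reactant end of the path to O5 with a charge of -0.43 e at the transition state. For the acyl carbon, it runs from C9 with a charge of 0.53 e at the reactant end of the path to C9 with a charge of 0.49 e at the transition state.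

How far has each bond come? The two bonds at C9 carry an N1-C9 bond order of 0.45 and an O5-C9 bond order of 0.50. The two bonds at C6 carry a C6-O5 bond order of 1.27 and a C6-N1 bond order of 1.56. N1-C9 has made 42% of its change in bond order, and O5-C9 has made 46% of its change in bond order. At the transition state, O5-C9 and N1-C9 are about equally far along. On average the two forming and breaking bonds stand at 44% of their change in bond order at the transition state.

On the position of the saddle point, the blind forecast that the transition state would be central holds: the saddle point is central.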